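Read from the drawing `CC(=O)/[CH:5]=[N+:8](/C)[O-:4].FC(F)(F)[N:3]=[CH2:1]>>CC(=O)[C@H:5]1[N:8](C)[O:4][N:3](C(F)(F)F)[CH2:1]1`, C5 of the left-hand molecule carries a carbonyl group and is double-bonded to N8, which bears a methyl group, a formal positive charge and O4 with its formal negative charge. In the right-hand molecule, N3 carries the trifluoromethyl group and is double-bonded to C1, a methylene end. C5-C1 and O4-N3 are the two new bonds, C5-N8 and C1-N3 each drop to a single bond, and a ring of five atoms closes. The step drawn here, read from left to right, is a 1,3-dipolar cycloaddition of a nitrone to an imine. This way round is one of two ways in which these two partners could add; calculation alone does not settle which way such partners take in an experiment. How high is the barrier of this step, and in what kind of energy is that height counted? How does the number move with the kind of energy, and how with the level of theory on unchanged geometries? Where does the step end? The saddle point in question is endo, with the carbonyl group on C5 turned s-trans to the C5-N8 double bond.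

Energies are given in electronic energy at ωB97M-V/def2-TZVP//B3LYP-D3(BJ)/def2-SVP in the gas phase and a barrier is counted from the separated molecules, unless something else is named. On this footing the calculation yields a barrier that comes to 18.4 kcal/mol in electronic energy above the separated molecules at ωB97M-V/def2-TZVP//B3LYP-D3(BJ)/def2-SVP in the gas phase. Zero-point energy is the next term, and the step then has a barrier that comes to 19.7 kcal/mol in electronic energy with zero-point energy above the separated molecules at ωB97M-V/def2-TZVP//B3LYP-D3(BJ)/def2-SVP in the gas phase. Enthalpy comes next, with a barrier that comes to 19.0 kcal/mol in enthalpy above the separated molecules at ωB97M-V/def2-TZVP//B3LYP-D3(BJ)/def2-SVP in the gas phase. The same saddle point, taken to free energy, shows a barrier that comes to 33.1 kcal/mol in free energy (harmonic, 1 atm) above the separated molecules at ωB97M-V/def2-TZVP//B3LYP-D3(BJ)/def2-SVP in the gas phase. A different treatment of the low modes leads to a barrier that comes to 33.8 kcal/mol in free energy (low modes after Grimme, 1 atm) above the separated molecules at ωB97M-V/def2-TZVP//B3LYP-D3(BJ)/def2-SVP in the gas phase. The standard state of a free energy for a dissolved species fixes the concentration at which that species is counted, a chosen molarity in place of a chosen pressure. With that choice the step has a barrier that comes to 31.2 kcal/mol in free energy (harmonic, 1 M) above the separated molecules at ωB97M-V/def2-TZVP//B3LYP-D3(BJ)/def2-SVP in the gas phase. The low-mode treatment, with the same choice, gives a barrier that comes to 31.9 kcal/mol in free energy (low modes after Grimme, 1 M) above the separated molecules at ωB97M-V/def2-TZVP//B3LYP-D3(BJ)/def2-SVP in the gas phase. The level of the geometries offers a parallel view of this passage: going from electronic energy to free energy (harmonic, 1 M) at B3LYP-D3(BJ)/def2-SVP in the gas phase raises the barrier, counted from the separated molecules, by 12.8 kcal/mol.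

The structures can also stay as they are while the level of theory changes, and on the geometries optimised at B3LYP-D3(BJ)/def2-SVP, the saddle point's and those of the minima on both sides, the barrier in electronic energy above the separated molecules in the gas phase comes to 12.1 kcal/mol at B3LYP-D3(BJ)/def2-SVP, 20.1 kcal/mol at B3LYP/6-31G(d), 16.9 kcal/mol at M06-2X/6-311+G(d,p), 20.2 kcal/mol at M06-2X/def2-TZVP and 18.4 kcal/mol at ωB97M-V/def2-TZVP. Shifts against the level of the geometries come next. In electronic energy in the gas phase, the change from B3LYP-D3(BJ)/def2-SVP to B3LYP/6-31G(d)//B3LYP-D3(BJ)/def2-SVP raises the barrier, counted from the separated molecules, by 8.0 kcal/mol. Likewise, in electronic energy in the gas phase, the change from B3LYP-D3(BJ)/def2-SVP to M06-2X/6-311+G(d,p)//B3LYP-D3(BJ)/def2-SVP raises the barrier, counted from the separated molecules, by 4.8 kcal/mol. Finally, in electronic energy in the gas phase, the change from B3LYP-D3(BJ)/def2-SVP to M06-2X/def2-TZVP//B3LYP-D3(BJ)/def2-SVP raises the barrier, counted from the separated molecules, by 8.1 kcal/mol.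

The path then reaches the ring drawn on the right. The geometry's own level shows a 10.9 kcal/mol reaction energy in electronic energy between the minima at the two ends of the path at B3LYP-D3(BJ)/def2-SVP in the gas phase. The step has a 4.2 kcal/mol reaction energy in electronic energy between the minima at the two ends of the path at ωB97M-V/def2-TZVP//B3LYP-D3(BJ)/def2-SVP in the gas phase.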